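`COC[C:6]1=[CH:5][C:7](=O)[C@H:1]1[Si](C)(C)C>>COC/[C:6]([CH:5]=[C:7]=O)=[CH:1]/[Si](C)(C)C`

`CC(C)[C:6]1=[CH:5][C:7](=O)[C@@H:1]1[Si](C)(C)C>>CC(C)/[C:6]([CH:5]=[C:7]=O)=[CH:1]/[Si](C)(C)C`

The pair shown is made of two reactions of a single class: from left to right as drawn, an electrocyclic ring opening of a cyclobutenone to a vinylketene each time.

The single change between the two structures is the group on C6: a methoxymethyl group in the methoxymethyl member, an isopropyl group in the isopropyl member. In each member the left-hand side is a cyclobutenone, a four-membered ring of C1, C5, C6 and C7, with the carbonyl oxygen on C7, a trimethylsilyl group on C1 and a double bond between C5 and C6. The right-hand side is an open-chain vinylketene, its four carbons in the row C1, C6, C5, C7, with the oxygen at the C7 end. The ring bond C7-C1 breaks. C6-C1 rises to a double bond. C7-C5 rises to a double bond. C5-C6 drops to a single bond. On the left-hand side the varied group sits on the ring carbon C6, an atom whose bonds change, and C6 is bonded to C1, one end of the broken bond. On the right-hand side the group is on that same C6, now a chain carbon double-bonded to C1 and single-bonded to C5. No atom inside the varied group changes a bond.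

The same structures, optimised at B3LYP-D3(BJ)/def2-SVP, are used for both kinds of energy, and the harmonic frequencies come from that level; lower means further towards the negative; at 1.0 kcal/mol or less apart, two reaction energies are too close to call; the reaction energies compared come from the single level B3LYP-D3(BJ)/def2-SVP, for the gas phase; one definition serves both members: right-hand side less left-hand side, taken between the reactant and the product, each at its lowest located minimum; the zero-point-corrected energy of a molecule is its electronic energy together with what its harmonic vibrations hold at absolute zero. For the reaction energy in electronic energy the calculation returns -3.9 kcal/mol for the methoxymethyl member and 1.0 kcal/mol for the isopropyl member; the difference comes to 4.9 kcal/mol, and the lower value belongs to the methoxymethyl member. The methoxymethyl member has a reaction energy of -4.9 kcal/mol in the zero-point-corrected energy, the isopropyl member one of 0.2 kcal/mol; the difference comes to 5.1 kcal/mol, and the lower value belongs to the methoxymethyl member. Subtracting the methoxymethyl member's reaction energy from the isopropyl member's gives the energy of a formal exchange: the isopropyl member's reaction forwards, the methoxymethyl member's backwards. The step from electronic energy to the zero-point-corrected energy changes the reaction energy of the methoxymethyl member by -1.0 kcal/mol and that of the isopropyl member by -0.8 kcal/mol; the difference was +4.9 kcal/mol and becomes +5.1 kcal/mol: a change of 0.2 kcal/mol. The count for this class covers 275 pairs built from 256 reactions: 0.2 kcal/mol is the median size of a difference's change, 1.1 kcal/mol that of a reaction energy's shift; in eight pairs out of ten the change is 0.4 kcal/mol or less; for the 198 pairs that can be ranked in electronic energy, the ranking in the zero-point-corrected energy is the same in 193, reversed in none and too close to call in 5; this pair is part of that count. For a pair of the class that was not counted, estimate the difference in the zero-point-corrected energy by the one in electronic energy; eight times out of ten the two lie within 0.4 kcal/mol; in 193 of the 198 ranked pairs the lower member stays the same; single reaction energies are shifted at least twice as much, 1.1 kcal/mol against 0.2 kcal/mol in the median; whether the harmonic treatment is right in itself, these counts do not say. For this pair the rule is off by 0.2 kcal/mol, a miss within the 0.4 kcal/mol that covers eight pairs in ten; the ranking is the same both times: the methoxymethyl member lies lower in electronic energy and in the zero-point-corrected energy.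

How often such an estimate holds was counted on some computed cases of the class; for further cases it may hold less often.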